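Student: How high is the barrier when `[CH2:2]=[CH:3][O:9][CH2:8]/[CH:1]=[CH:7]/c1ccoc1` rearranges to `C=C[C@@H](CC=O)c1ccoc1` through the boat, and what does the saddle point look like?

Tutor: Let me start with what a forecaster thought on seeing nothing but the two structures. The forecaster pictured a sigmatropic shift of an allyl vinyl ether through a cyclic arrangement of the reacting atoms. The forecaster reasoned that the boat should cost extra energy over the chair, owing to eclipsing across the ring and poorer overlap of the two allylic fragments.

Next came the furan ring on C7. The forecaster argued that its conjugation with the neighbouring double bond would be given up as C7 becomes tetrahedral, which should push the barrier upward. The forecaster also thought that the same ring could stabilise partial radical or cationic character at C7. It reasoned that the two effects would roughly cancel, so the barrier should be the intrinsic cost of this kind of shift plus the penalty for the boat.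

For the geometry, the forecaster expected the breaking carbon-oxygen bond to be stretched moderately, and it expected the forming carbon-carbon distance to be the longer of the two. The forecaster assumed that the furan ring and the boat shape would each open the forming bond a little further. Finally, the forecaster judged that the reaction should release only some energy, so the saddle point was expected to be central.

Now follow the atoms yourself in the labelled reaction, `c1cc(/[CH:7]=[CH:1]/[CH2:8][O:9][CH:3]=[CH2:2])co1>>c1cc([C@H:7]([CH2:2][CH:3]=[O:9])[CH:1]=[CH2:8])co1`. C2-C7 forms and O9-C8 breaks. C3-O9 rises to a double bond, giving the aldehyde, and C8-C1 rises to a double bond, giving the terminal vinyl group. C2-C3 drops to a single bond, and C1-C7 drops to a single bond as well. The reacting atoms make a ring of six atoms at the transition state, and its shape is a boat.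

We begin with the geometry. The optimised saddle point has a single imaginary frequency of 361i cm-1, and in it we find C2-C7 measuring 2.47 Å at the transition state. On that distance, the forecast of 2.30 Å for C2-C7 came out 0.17 Å too short. For scale, the finished bond shows C2-C7 measuring 1.56 Å at the product end of the path. The other bond starts with O9-C8 measuring 1.42 Å at the reactant end of the path, and the calculation stretches it to O9-C8 measuring 2.07 Å at the transition state. The forecast of 1.95 Å for O9-C8 came out 0.12 Å too short, which counts as a hit.

How far have the two bonds come in terms of bonding? A word on definitions: charges are IAO charges and bond orders are Wiberg bond orders in the IAO basis, at B3LYP-D3(BJ)/def2-SVP. The computed structure carries a bond order of 0.26 for C2-C7 at the transition state and a bond order of 0.32 for O9-C8. Expressed as progress, C2-C7 has covered 28% of the way to its product bond order, while O9-C8 has covered 66% of the way to its product bond order. The four bonds around the rest of the ring can be read in pairs: there is a bond order of 1.45 for C3-O9 and a bond order of 1.49 for C8-C1, and beside them a bond order of 1.50 for C2-C3 and a bond order of 1.43 for C1-C7. The motion across the saddle point tells of the same two bonds: of the stretching of the two forming and breaking bonds in the imaginary mode, O9-C8 makes up 60%. As an average, the two forming and breaking bonds have made 47% of their change in bond order on average at the transition state. Regarding the place of the saddle point along the path, the blind forecast that the transition state would be central holds: the saddle point is central.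

That leaves your question about the energy. The convention is this: what follows is electronic energy at ωB97M-V/def2-TZVP on geometries from B3LYP-D3(BJ)/def2-SVP in the gas phase wherever nothing else is named, with each barrier counted from the minimum at the reactant end of the path. Between its two ends the path has a -11.5 kcal/mol reaction energy in electronic energy between the minima at the two ends of the path at ωB97M-V/def2-TZVP//B3LYP-D3(BJ)/def2-SVP in the gas phase. For the climb through the boat the calculation gives a 37.4 kcal/mol barrier in electronic energy above the minimum at the reactant end of the path at ωB97M-V/def2-TZVP//B3LYP-D3(BJ)/def2-SVP in the gas phase. Set against that number, the blind forecast of 33.0 kcal/mol for the barrier in electronic energy above the minimum at the reactant end of the path at ωB97M-V/def2-TZVP//B3LYP-D3(BJ)/def2-SVP in the gas phase came out 4.4 kcal/mol too low.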